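Here is the step as drawn: `c12ccncn1c(C[N:7]1CCN(CC1)c1ccc(OC)cc1)cn2.[CH2:8](C=C)[Br:6]>>c1c2n(cnc1)c(cn2)C[N+:7]1([CH2:8]C=C)CCN(CC1)c1ccc(cc1)OC.[Br-:6]`. The forecaster reasoned that two neutral molecules would turn into an ammonium cation and a bromide anion. The forecaster pictured N7 attacking C8 with bromide leaving from the opposite side. The forecaster reasoned that only their own attraction would steady the ions, which should push the barrier up. Bromide should leave readily, and the vinyl group next to C8 should help that carbon. The large substrate should also help hold the growing negative charge on bromine. The forecaster argued that these attractions would bring the transition state down further. N7 should be harder to reach inside its ring and beside its large substituent. The forecaster expected the heteroarylmethyl group to weaken N7 slightly as a nucleophile. The forecaster judged these effects against each other to reach one figure for the barrier.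

For the geometry, the forecaster reasoned that much charge would have to move before the ions could steady each other, so C8-Br6 should be strongly stretched. The forecaster expected N7-C8 to be fairly far formed but longer than a normal ammonium bond, and it reasoned that the groups around N7 would keep that bond a little long.

Two bonds change in the drawing: N7-C8 forms and C8-Br6 breaks. The change drawn is a halide displacement at carbon by a tertiary amine. The structures and energies stem from a neural network potential named OrbMol v2. Gas-phase electronic energy is meant, measured from the separate molecules, unless said otherwise.

The height comes first: the reactants face a 23.8 kcal/mol barrier. The blind guess of 14.0 kcal/mol for the barrier proved 9.8 kcal/mol too low. The barrier belongs to one initial conformer.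

The geometry of the attack comes next, with N7-C8-Br6 at 162° at the saddle. The charges and the Wiberg bond orders were taken from GFN2-xTB. How far each bond has changed comes out in an N7-C8 bond order of 0.36 at the saddle beside a C8-Br6 bond order of 0.44.

Now the distances, beginning with the new bond to nitrogen. Compare N7-C8 at 1.52 Å at the product end with an N7-C8 distance of 1.98 Å in the transition structure. The forecast of 2.05 Å for N7-C8 proved 0.07 Å too long.

The bond to bromine comes last, with C8-Br6 of length 1.96 Å at the start of the path set beside C8-Br6 at 2.56 Å in the transition structure. The forecast of 2.50 Å for C8-Br6 was 0.06 Å too short. The potential aims to copy ωB97M-V/def2-TZVPD.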